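Question: for the step `[H]/N=[C:9](/N)[C:6](=O)[C:2](C)=[CH2:8]>>[H]/N=[C:9](/N)[CH2:8][C:2](C)=[C:6]=O`, what does a forecast made from the structures alone say about the transition state, and what does the calculation give?

The forecaster could see the two drawn structures, the bonds that change, the level and the medium. It could see no number of the calculation. The reactant is `[H]/N=[C:9](/N)[C:6](=O)[C:2](C)=[CH2:8]` and the product is `[H]/N=[C:9](/N)[CH2:8][C:2](C)=[C:6]=O`. In the reactant the amidine carbon C9 is bonded to the carbonyl carbon C6, which is bonded to C2, and C2 bears a methyl group and a double bond to the methylene carbon C8. In the product C9 is bonded to C8. Between the two pictures C6-C9 breaks and C9-C8 forms. C2-C8 drops to a single bond, and C6-C2 rises to a double bond. The four reacting atoms C9, C6, C2 and C8 form a ring at the transition state.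

The forecaster reasoned that a carbon shifting over a three-carbon unit in a thermal process of this kind would be orbitally disfavoured, so that the transition state should carry a penalty. The forecaster argued that the amidine group could stabilise positive character on the migrating carbon, and that the carbonyl oxygen could take up the complementary negative character. It reasoned that both partial bonds would be weak at the transition state, so both distances should be long. The forecaster thought the forming bond would be the longer of the two, since it expected bond formation at the terminal carbon to be the less advanced. The forecaster judged that an energy cost of the step would push the structure toward the product while the disfavoured shift would keep both bonds partly made, so it expected a central transition state. From that penalty and the polar stabilisation the forecaster inferred its value for the barrier.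

Now the calculation, geometry before energy. The saddle point shows lengths of 1.97 Å for C9-C8 and 1.92 Å for C6-C9 at the transition state. A word on terms: by bond order is meant the Wiberg bond order in the IAO basis, by charge the IAO charge, at B3LYP-D3(BJ)/def2-SVP on the data set's geometries. The calculation gives a bond order of 0.49 for C9-C8 at the transition state and a bond order of 0.46 for C6-C9. For the two bonds that stay bonded it gives a bond order of 1.39 for C6-C2 and a bond order of 1.28 for C2-C8. On how far each has changed: C9-C8 has made 51% of its change in bond order, and C6-C9 has made 51% of its change in bond order. The calculation also gives a synchronicity of 1.00 at the transition state. For the atoms of the ring it gives a charge of 0.18 e on C9 at the transition state, a charge of 0.32 e on C6 and a charge of -0.19 e on C8.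

For the energies a convention is needed: energies are given in electronic energy at B3LYP-D3/TZVP in the gas phase, unless something else is named, and a barrier is counted from the reactant as the data set optimised it on its own. The RGD1 data set gives the energies, at B3LYP-D3/TZVP; ours, on the set's geometries, are the bond orders and charges, at B3LYP-D3(BJ)/def2-SVP; the set assigned the saddle point to this reaction with a trained classifier, and it reports no path followed from it at a DFT level. The calculation gives a 76.0 kcal/mol barrier in electronic energy at B3LYP-D3/TZVP in the gas phase (above the reactant as the data set optimised it on its own). For the two sides it gives a reaction energy in electronic energy at B3LYP-D3/TZVP in the gas phase (between the molecules of the two sides, each as the data set optimised it on its own) that comes to 4.4 kcal/mol. The way back has a reverse barrier of 71.5 kcal/mol in electronic energy at B3LYP-D3/TZVP in the gas phase (above the product as the data set optimised it on its own).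

The verdicts come item by item. On the look of the transition state: the blind forecast that the transition state would be central holds: the transition state is central. On the forming bond: the blind forecast of 2.20 Å for C9-C8 at the transition state came out 0.23 Å too long. On the breaking bond: the forecast of 2.05 Å for C6-C9 came out 0.13 Å too long, which counts as a hit. On the barrier: the blind forecast of 44.0 kcal/mol for the barrier in electronic energy at B3LYP-D3/TZVP in the gas phase (above the reactant as the data set optimised it on its own) came out 32.0 kcal/mol too low.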